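`C[C:10]1=[CH:8][CH2:7][S:6](=O)(=O)[CH2:4][CH:3]=[C:1]1C(F)F>>C/[C:10]([CH:8]=[CH2:7])=[C:1](\C(F)F)[CH:3]=[CH2:4].O=[S:6]=O`

`C[C:10]1=[CH:8][CH2:7][S:6](=O)(=O)[CH2:4][CH:3]=[C:1]1c1cc(F)cc(F)c1>>C/[C:10]([CH:8]=[CH2:7])=[C:1](\c1cc(F)cc(F)c1)[CH:3]=[CH2:4].O=[S:6]=O`

One class holds both reactions shown: taken from left to right as drawn, either one is a cheletropic loss of sulfur dioxide from a 2,7-dihydrothiepine 1,1-dioxide to a hexa-1,3,5-triene whose middle double bond is cis along the chain.

Both reactions have the same seven-membered ring on the left-hand side, made of six carbons and S6, which bears two oxygens, and both have sulfur dioxide, holding S6, on the right-hand side. The left-hand side of the difluoromethyl member is that ring with a difluoromethyl group on it, and the left-hand side of the 3,5-difluorophenyl member is that ring with a 3,5-difluorophenyl group on it. Beside the sulfur dioxide, each right-hand side has an open chain of six carbons, running C7, C8, C10, C1, C3, C4. The bond changes are the same in the two members. Two bonds break: C7-S6 and C4-S6. C8-C10 drops to a single bond, and C1-C3 drops to a single bond. C7-C8 rises to a double bond, C3-C4 rises to a double bond, and C10-C1 rises to a double bond. The one group changed from member to member is the group on C1. On the left-hand side, C1 is a ring atom whose own bonds change, and it stands two bonds from C4 and three from S6. On the right-hand side, the group is on the same atom, at one end of the double bond C10-C1.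

The structures of reactants and products were optimised once, in the gas phase, and both media use them; right-hand side less left-hand side, taken between the separate, relaxed molecules of the two sides: that is either member's reaction energy; the four reaction energies are electronic energies, computed at B3LYP-D3(BJ)/def2-SVP; lower means more negative or less positive, and a lower member is named only where the two differ by more than 1.0 kcal/mol.

Taken in the gas phase, the reaction energy is 18.0 kcal/mol in the difluoromethyl member's case and 16.1 kcal/mol in the 3,5-difluorophenyl member's; the 3,5-difluorophenyl member's reaction energy is the lower of the two, by 1.9 kcal/mol.

The difluoromethyl member has a reaction energy of 19.6 kcal/mol in a conductor-like polarizable continuum model of toluene, the 3,5-difluorophenyl member one of 18.0 kcal/mol: a difference of 1.6 kcal/mol, and the 3,5-difluorophenyl member lies lower.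

Run the 3,5-difluorophenyl member's reaction forwards and the difluoromethyl member's backwards, on paper: the energy of that exchange is the 3,5-difluorophenyl member's reaction energy less the difluoromethyl member's.

The step from the gas phase to the conductor-like model of toluene changes the reaction energy of the difluoromethyl member by +1.6 kcal/mol and that of the 3,5-difluorophenyl member by +1.9 kcal/mol; the difference reads -1.9 kcal/mol in the gas phase and -1.6 kcal/mol in the conductor-like model of toluene and so changes by 0.3 kcal/mol.

From 92 reactions of this class 128 pairs were formed and counted: one reaction energy shifts by 1.6 kcal/mol and a pair's difference by 0.2 kcal/mol (median sizes); in eight pairs out of ten the difference changes by 0.4 kcal/mol at most; a lower member can be named in the gas phase in 82 pairs: in the conductor-like model of toluene the same member is lower in 75, the other in none, and the call is too close in 7; this pair was itself counted.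

If the pair is a new one of this class, take the difference in the conductor-like model of toluene to be its value in the gas phase: within 0.4 kcal/mol of that value eight times out of ten; of the 82 ranked pairs the ranking survives in 75; the 0.2 kcal/mol of a difference compares with 1.6 kcal/mol for a reaction energy on its own: at least double; the counts compare one setting with the other and give no verdict on the continuum model.

This pair: a change of 0.3 kcal/mol in the difference, within the 0.4 kcal/mol that covers eight pairs in ten; in the gas phase as in the conductor-like model of toluene, the lower reaction energy belongs to the 3,5-difluorophenyl member.

How often such an estimate holds was counted on some computed cases of the class; for further cases it may hold less often.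

With the geometries unchanged, a better level, ωB97M-V/def2-TZVP, gives gas-phase reaction energies of +26.3 kcal/mol for the difluoromethyl member and +23.6 kcal/mol for the 3,5-difluorophenyl member.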